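Read off the drawing, an aldehyde group and a vinyl group sit on one carbon that also bears an amino group and a hydrogen: `C=[CH:7][CH:4](N)[CH:2]=O>>C=[C:7]=[CH:4]N.O=[CH2:2]`. The steps classed with this one are steps that start from one molecule, taken from two public data sets and computed anew; they share one pattern of bonds with it: a carbon-hydrogen bond forms, a carbon-carbon bond breaks, a carbon-hydrogen bond breaks and a carbon-carbon single bond becomes a double bond. For the class it counts which bonds change and which of them share an atom, nothing else in the molecule; no member has more than 10 non-hydrogen atoms.

The one reactant is an open chain of four carbons. C2 is the aldehyde carbon, with its oxygen and one hydrogen. C4 is the next carbon along, with the amino group and one hydrogen, and it is bonded to both C2 and C7. C7 is the inner carbon of the vinyl group: it holds H7 and a double bond to the methylene end. H7 passes from C7 to C2: the C7-H7 bond breaks and the C2-H7 bond forms. C4-C2 breaks, which cuts the chain into two molecules, and C4-C7 rises to a double bond. At the saddle point the reacting atoms C2, C4, C7 and H7 form a ring of four atoms. Two molecules come out of the step. One is formaldehyde, its carbon C2 now bearing two hydrogens, H7 the new one, beside its oxygen. The other is an allene with an amino group: C7 now bears no hydrogen and holds double bonds to C4 and to the methylene end, and C4 bears the amino group and one hydrogen.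

Counted from the minimum at the reactant end of the path: electronic energies, gas phase, geometries from B3LYP-D3(BJ)/def2-SVP throughout. At B3LYP/def2-SVP this step's barrier is 85.1 kcal/mol, at B3LYP-D3(BJ)/def2-SVP 85.4 kcal/mol: a move by +0.3 kcal/mol. Among the 309 steps of its class computed alike the median move is -0.2 kcal/mol; between -0.6 kcal/mol and +0.3 kcal/mol lie eight of ten: this step lies at the upper edge of that span. The class's median move is small, -0.2 kcal/mol, so it is the allowance that counts; for a next step of this class computed alike, add the class's median to its barrier at B3LYP/def2-SVP and allow 0.5 kcal/mol either way for the barrier at B3LYP-D3(BJ)/def2-SVP: it held in eight of ten or more of these steps. On this step itself the barrier at B3LYP/def2-SVP lies 0.3 kcal/mol from the one at B3LYP-D3(BJ)/def2-SVP; the median added brings it to 84.9 kcal/mol, 0.5 kcal/mol away: within the allowance; for this one step adding the median widens the miss. The 309 steps counted include this step.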